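What has to happen to the bonds in `Clc1ccc([C:2]#[N+:8][S-:7])cc1.C[C:5]#[C:1]Br>>C[c:5]1[c:2](-c2ccc(Cl)cc2)[n:8][s:7][c:1]1Br`, and how high is the barrier for this step?

Two bonds have to be made, C2-C5 and S7-C1. Nothing has to be broken outright: no atom leaves, and every atom of both partners stands in the product. C2-N8 and C5-C1 remain, but each is drawn as a triple bond in the reactants and as a ring bond in the product.

Start with the partner `[S-:7][N+:8]#[C:2]c1ccc(Cl)cc1`. Read along it: a chlorophenyl ring carries C2, C2 is triple-bonded to N8, and N8 is joined to S7, which ends the chain. The formal charges stand side by side, plus on N8 and minus on S7. The other partner, `C[C:5]#[C:1]Br`, has two carbons joined by a triple bond: C5 carries a methyl group and C1 carries bromine.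

Now set the two partners against each other. The three-atom unit has C2 and S7 as its ends, and the triple bond offers C5 and C1 as its ends. Joining end to end closes a loop.

The product `C[c:5]1[c:2](-c2ccc(Cl)cc2)[n:8][s:7][c:1]1Br` is a five-membered ring with one sulfur, one nitrogen and three carbons, and it carries no formal charge. Walking round it gives C5, C2, N8, S7, C1 and back to C5. The methyl group stays on C5, the chlorophenyl ring stays on C2, and bromine stays on C1. The orientation is fixed as drawn: the bromine-bearing carbon is bonded to sulfur, and the methyl-bearing carbon is bonded to the carbon with the chlorophenyl ring.

All of this is one reaction step, with one saddle point between the complex of the two partners and the ring, and the height of that saddle point is the number to ask about.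

Each number in a solvent rests on single points at the gas-phase geometries, in electronic energy at B3LYP-D3(BJ)/def2-SVP, and is set against the gas phase; the barrier is counted from the complex of the two partners; up to 0.5 kcal/mol counts as about the same. The calculation gives a barrier of 18.5 kcal/mol in the gas phase. For acetonitrile, the conductor-like model raises the barrier by 0.9 kcal/mol; SMD raises it by 0.9 kcal/mol. For toluene, the conductor-like model raises the barrier by 0.5 kcal/mol; SMD raises it by 0.5 kcal/mol: both count as about the same as in the gas phase. Acetonitrile and toluene leave the barrier about where the other does, 0.4 kcal/mol apart, both in the conductor-like model. By charge is meant the IAO charge.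

The labelled atoms are C2, the carbon bearing the chlorophenyl ring, then N8, S7, C5, the carbon bearing the methyl group, and C1, the carbon bearing bromine; at them C2-C5 and S7-C1 form, while C2-N8 and C5-C1 are triple bonds in the reactants as drawn and ring bonds in the product. At the transition state the labelled atoms bear about as much charge, signs aside, as at the reactant end of the path. In every 100 steps computed alike whose labelled atoms bear about as much charge, signs aside, at the transition state, acetonitrile in the conductor-like model lowers the barrier in 47, raises it in 18 and leaves it about the same in 35: this step belongs to the 18 with the higher barrier; in SMD acetonitrile raises this step's barrier.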